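`C[B:4](C)[C@@H:8]1[CH:1]=[CH:6][CH:9]=[C:3]1c1ccco1`

Start with the drawing. The ring has five carbons. C8 is its only saturated carbon, and it carries B4, which also bears two methyl groups. C8 has two ring neighbours: C1, which carries a hydrogen, and C3, which carries the furyl group. Drawn out, the step is `C[B:4](C)[C@@H:8]1[CH:1]=[CH:6][CH:9]=[C:3]1c1ccco1>>C[B:4](C)[C@H:1]1[CH:8]=[C:3](c2ccco2)[CH:9]=[CH:6]1`. Reading across, B4-C8 breaks and B4-C1 forms. C8-C3 rises to a double bond, and C6-C9 rises to a double bond. C1-C6 drops to a single bond, and C9-C3 drops to a single bond.

As drawn, from left to right, this step is a [1,5]-sigmatropic shift of a boryl group around a cyclopentadiene ring.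

Now the forecaster's view from the structures alone. The forecaster reasoned that the empty p orbital on trivalent boron would make the shift easy. It pictured boron bridging C8 and C1 symmetrically at the transition state. It reasoned that the empty orbital would accept electron density from the diene. The two methyl groups should not interfere. The forecaster expected a low barrier. For the overall energy, the furyl group should stay conjugated on both sides. Losing its terminal position on the diene should cost a little, and moving the boryl group away from it should gain a little. The forecaster expected a step close to thermoneutral and very slightly downhill.

On to the energies. What follows is electronic energy at ωB97M-V/def2-TZVP on geometries from B3LYP-D3(BJ)/def2-SVP in the gas phase wherever nothing else is named, with each barrier counted from the reactant at its lowest located minimum.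

The calculation gives a 3.9 kcal/mol barrier in electronic energy above the reactant at its lowest located minimum at ωB97M-V/def2-TZVP//B3LYP-D3(BJ)/def2-SVP in the gas phase. The blind forecast of 12.0 kcal/mol for the barrier in electronic energy above the reactant at its lowest located minimum at ωB97M-V/def2-TZVP//B3LYP-D3(BJ)/def2-SVP in the gas phase lies 8.1 kcal/mol over the calculated value.

Next on the ladder is zero-point energy, with a 3.9 kcal/mol barrier in electronic energy with zero-point energy above the reactant at its lowest located minimum at ωB97M-V/def2-TZVP//B3LYP-D3(BJ)/def2-SVP in the gas phase. Enthalpy comes after it, at a 3.3 kcal/mol barrier in enthalpy above the reactant at its lowest located minimum at ωB97M-V/def2-TZVP//B3LYP-D3(BJ)/def2-SVP in the gas phase. The harmonic free energy brings a 5.3 kcal/mol barrier in free energy (harmonic, 1 atm) above the reactant at its lowest located minimum at ωB97M-V/def2-TZVP//B3LYP-D3(BJ)/def2-SVP in the gas phase. For the same step of the ladder on the geometry level, going from electronic energy to free energy (harmonic, 1 atm) at B3LYP-D3(BJ)/def2-SVP in the gas phase raises the barrier, counted from the reactant at its lowest located minimum, by 1.4 kcal/mol. Treating the low modes after Grimme gives a 4.7 kcal/mol barrier in free energy (low modes after Grimme, 1 atm) above the reactant at its lowest located minimum at ωB97M-V/def2-TZVP//B3LYP-D3(BJ)/def2-SVP in the gas phase.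

The standard state is the reference concentration or pressure at which a free energy is quoted, for a dissolved species a fixed molar concentration in place of a fixed gas pressure. The harmonic treatment on the molar reference gives a 5.3 kcal/mol barrier in free energy (harmonic, 1 M) above the reactant at its lowest located minimum at ωB97M-V/def2-TZVP//B3LYP-D3(BJ)/def2-SVP in the gas phase. The Grimme treatment on that reference gives a 4.7 kcal/mol barrier in free energy (low modes after Grimme, 1 M) above the reactant at its lowest located minimum at ωB97M-V/def2-TZVP//B3LYP-D3(BJ)/def2-SVP in the gas phase.

Now where the step leads. The geometry level gives a reaction energy of 2.3 kcal/mol in electronic energy between the minima at the two ends of the path at B3LYP-D3(BJ)/def2-SVP in the gas phase. The path ends with a reaction energy of 1.3 kcal/mol in electronic energy between the minima at the two ends of the path at ωB97M-V/def2-TZVP//B3LYP-D3(BJ)/def2-SVP in the gas phase. The two sides show a reaction energy of 1.3 kcal/mol in electronic energy between the separate, relaxed molecules of the two sides at ωB97M-V/def2-TZVP//B3LYP-D3(BJ)/def2-SVP in the gas phase. The blind forecast of -1.0 kcal/mol for the reaction energy in electronic energy between the separate, relaxed molecules of the two sides at ωB97M-V/def2-TZVP//B3LYP-D3(BJ)/def2-SVP in the gas phase lies 2.3 kcal/mol under the calculated value.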